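`FC(F)[C:9]#[N+:4][S-:6].C[C:7](C)=[CH:2]C=O>>C[C:7]1(C)[C:9](C(F)F)=[N:4][S:6][C@H:2]1C=O`

`FC(F)[C:9]#[N+:4][S-:6].C[C:7](C)=[CH:2]c1ccoc1>>C[C:7]1(C)[C:9](C(F)F)=[N:4][S:6][C@H:2]1c1ccoc1`

Read from left to right, both reactions drawn here are of one class: each is a 1,3-dipolar cycloaddition of a nitrile sulfide to an alkene.

The single change sits on C2: the formyl member carries a formyl group there, and the 3-furyl member carries a 3-furyl group, a five-membered ring holding one oxygen. One molecule is common to both reactions, a nitrile sulfide: a chain of C9, N4 and S6, with a triple bond between C9 and N4, a formal plus charge on N4 and a formal minus charge on S6. A difluoromethyl group hangs on C9. The other molecule is an alkene with its double bond between C7 and C2. C7 carries two methyl groups, and C2 carries one hydrogen and the changed group.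

Two bonds form, in both reactions: C9-C7 and S6-C2. No bond is drawn as breaking. C7-C2 drops to a single bond, and C9-N4 ends up drawn as a double bond. The formal charges on N4 and S6 are gone in the drawn product.

The changed group stands directly on C2, an atom that gains a bond, and none of its own atoms carries a label as a reacting atom. Each product is a five-membered ring of C7, C9, N4, S6 and C2, with sulfur and nitrogen bonded to each other. The formyl member's product has its formyl group on the ring at C2, and the 3-furyl member's product has its 3-furyl group there.

Each structure is the one optimised at B3LYP-D3(BJ)/def2-SVP, whatever the level of its energy; both members' barriers are counted from the separated molecules; every barrier below is an electronic energy in the gas phase; no lower barrier is named where the two lie within 1.0 kcal/mol.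

At M06-2X/def2-TZVP one finds a barrier of 8.7 kcal/mol for the formyl member and of 10.2 kcal/mol for the 3-furyl member: the formyl member has the lower barrier, by 1.5 kcal/mol.

The formyl member comes to a barrier of 7.7 kcal/mol at ωB97M-V/def2-TZVP, the 3-furyl member to one of 9.2 kcal/mol; between the two lies a gap of 1.5 kcal/mol, the formyl member being the lower.

Set against M06-2X/def2-TZVP, ωB97M-V/def2-TZVP moves the formyl member's barrier by -1.0 kcal/mol and the 3-furyl member's by -1.0 kcal/mol; the gap, the 3-furyl member's barrier less the formyl member's, stays at +1.5 kcal/mol: unchanged to the tenth.

Over 1,039 counted pairs, made of 586 reactions of this class, the sizes of the moves have these medians: 1.3 kcal/mol for a barrier, 0.3 kcal/mol for a gap; for eight of ten gaps the move is 0.5 kcal/mol or less; where the gap is called at M06-2X/def2-TZVP, in 696 pairs, the order holds at ωB97M-V/def2-TZVP in 641, turns in none and is too close to call in 55; the count takes in this pair too.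

If a further pair of this class is in question, the gap at ωB97M-V/def2-TZVP is estimated as the gap at M06-2X/def2-TZVP, plus or minus 0.5 kcal/mol in eight cases of ten; the barriers themselves move at least twice as far: 1.3 kcal/mol in the median against 0.3 kcal/mol; how true either level is lies outside these numbers.

This pair's own move of the gap, 0.0 kcal/mol, lies within the 0.5 kcal/mol that covers eight cases of ten; and the order stands: the lower barrier is the formyl member's at M06-2X/def2-TZVP and at ωB97M-V/def2-TZVP.

How often such an estimate holds was counted on some computed cases of the class; for further cases it may hold less often.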